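Bonds to make and break, by atom label, start from this drawing: `C[C:5](/[CH:3]=[C:7](/c1cccnc1)[CH:4]=[CH2:1])=[C:6]=O>>C[C:5]1=[CH:3][C:7](c2cccnc2)=[CH:4][CH2:1][C:6]1=O`. As drawn, from left to right, this step is a six-electron ring closure of a dienylketene to a cyclohexa-2,4-dienone. C6-C1 is the new bond, and no bond breaks outright. In the reactant, C6 is the ketene carbon, double-bonded to the oxygen and to C5. C1 is the methylene end of the open chain, with two hydrogens and a double bond to C4. Along that chain, C5 carries a methyl group and is joined to C3. C3 and C4 carry one hydrogen each, and C7, which stands between them, carries the pyridyl group through a carbon of that ring. C5-C3 rises to a double bond. C7-C4 rises to a double bond as well. C3-C7 drops to a single bond, and C6-C5 and C4-C1 each drop to a single bond too. The product is a six-membered ring ketone. Its carbonyl carbon is C6, which has C1 and C5 as ring neighbours, and the methyl group and the pyridyl group stand on ring carbons that carry no hydrogen. One level serves throughout, B3LYP-D3(BJ)/def2-SVP, and the energies are electronic; nothing was optimised in a solvent model: the gas-phase geometries are kept, and the energy in such a model is computed on them as they are; each barrier stands above the minimum at the reactant end of the path. This step's barrier stands at 6.5 kcal/mol in the gas phase and at 6.0 kcal/mol in a conductor-like polarizable continuum model of acetonitrile: the change of medium shifts the barrier by -0.5 kcal/mol. Looking at all 67 counted steps of this class, the barrier shifts by a median of -0.4 kcal/mol, in eight of ten steps by -0.5 kcal/mol to -0.1 kcal/mol; this step belongs to those counted and lies at the lower edge of that span. If a further step of this class is in question, the class's rule gives that step's barrier in the conductor-like model of acetonitrile as the one in the gas phase less 0.4 kcal/mol; the margin on that is 0.3 kcal/mol, the farthest that the span runs from its median; the margin takes up the spread of the shift: how near a continuum model comes to a real solvent is another matter; the margin of this class is larger than half of its median shift (0.3 kcal/mol against 0.4 kcal/mol): in eight of ten counted steps the barrier shifts the same way, by -0.5 kcal/mol at one end and -0.1 kcal/mol at the other. On the present step 6.5 kcal/mol less 0.4 kcal/mol comes out at 6.1 kcal/mol; computed in the conductor-like model of acetonitrile, the barrier is 6.0 kcal/mol; the two lie 0.1 kcal/mol apart, inside the margin; the barrier in the gas phase, left as it is, lies 0.5 kcal/mol from the value computed in the conductor-like model of acetonitrile.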